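At the reactant end of the path every bond still stands as drawn on the left of this reaction: `C[Si](C)(C)C[C@@H:4]1[CH:7]=[CH:8][CH2:5]1>>C[Si](C)(C)C/[CH:4]=[CH:7]\[CH:8]=[CH2:5]`. As drawn, from left to right, this step is an electrocyclic ring opening of a cyclobutene.

What does the starting molecule contain? Its four-membered carbon ring runs from C4 to C7, on to C8, on to C5 and back to C4. C7 and C8 are joined by the one double bond of the ring, and each of them carries one hydrogen. C4 and C5 are the two saturated ring carbons, and a single bond joins them directly.

Which groups sit on the reacting atoms? C5 is a methylene carbon, with two hydrogens and no other group. C4 carries one hydrogen and a trimethylsilylmethyl group, and it is the one ring atom with a group other than hydrogen. It is also a stereocentre, drawn with a defined configuration. The silicon stands on the methylene carbon attached to C4, one atom away from the ring, and it bears three methyl groups. C7, the neighbour of C4 on the other side of the ring, bears hydrogen alone.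

Which bonds change? C4-C5 breaks, and the ring opens. C4-C7 rises to a double bond. C8-C5 rises to a double bond. C7-C8 drops to a single bond. All four bonds of the ring are therefore on the list of changes, and no pair of atoms that stands apart in the reactant becomes bonded.

What stands at the other end of the path? The four former ring carbons now make an open chain in the order C4, C7, C8, C5, with a double bond at each end of the chain and a single bond in the middle. C5 has become a methylene end. C4 keeps its hydrogen and its trimethylsilylmethyl group, and it is a stereocentre no longer. The drawing places that group and C8 on the same side of the C4-C7 double bond.

What stays untouched? Each of the four chain carbons keeps the hydrogens it had, and the bonds of the trimethylsilylmethyl group stand unchanged from one end of the reaction to the other.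

A bond's progress is the share made of its change in Wiberg bond order from end to end of the path; the energies, electronic, in the gas phase, at B3LYP-D3(BJ)/def2-SVP, count from the minimum at the reactant end of the path. 38.5 kcal/mol up to the saddle point, -12.0 kcal/mol from end to end of the path. At the saddle point C4-C5 measures 2.20 Å (bond order 0.59).

The breaking bond has come 44% of its way at the saddle point; the 210 steps of its class computed alike show a median of 45%, eight of ten between 41% and 49%: this step lies inside that span. These steps split at their median reaction energy, -9.5 kcal/mol: the more downhill half has its saddle points at a median of 46%, the other half at 43%: 3 points apart, the more downhill half the further along, but step by step no tie bears it out (a correlation of +0.08 between reaction energy and progress): in this class the two halves do not part clearly; this step is of the more downhill half. Beside two other classes computed alike, from the most downhill on, each with its median reaction energy and the median of how far the bonds have come at its saddle points: a 1,3-dipolar cycloaddition of a nitrone to an alkyne, 223 steps: -43.3 kcal/mol, 31%; a 1,3-dipolar cycloaddition of a sulfine (a thiocarbonyl oxide) to an alkene, 299 steps: -30.6 kcal/mol, 37%; this step's class, 210 steps: -9.5 kcal/mol, 45%. In this step's class the bonds have come within 4 points of the class's median in eight of ten or more of the steps: so much to allow for on a next step of the class. At the more reliable ωB97M-V/def2-TZVP the median reaction energy for the 1,3-dipolar cycloaddition of a sulfine to an alkene would be about -27 kcal/mol in place of -30.6 kcal/mol.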